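`C/[N+:7]([CH2-:2])=[CH:9]/C.COC[CH:6]=[CH2:8]`

Student: Where does the transition state of this reaction lie on its path, and how high is it?

Tutor: Two new bonds have to be made, C9-C6 and C2-C8, in the reaction as drawn: `C/[N+:7]([CH2-:2])=[CH:9]/C.COC[CH:6]=[CH2:8]>>COC[C@H:6]1[C@@H:9](C)[N:7](C)[CH2:2][CH2:8]1`. No bond has to break outright. C9-N7 drops to a single bond, and C6-C8 drops to a single bond. As drawn, from left to right, this step is a 1,3-dipolar cycloaddition of an azomethine ylide to an alkene.

Let us read the two partners atom by atom. In `C/[N+:7]([CH2-:2])=[CH:9]/C`, C2 is a methylene end with a negative formal charge, joined to N7, which has a positive formal charge and a methyl group. N7 is also double-bonded to C9, and C9 has a methyl group and one hydrogen. In `COC[CH:6]=[CH2:8]`, C6 and C8 are the two alkene carbons: C8 is a terminal methylene, and C6 holds the methoxymethyl group. C2 ends up bonded to C8, and C9 ends up bonded to C6. The drawn product, `COC[C@@H:6]1[CH2:8][CH2:2][N:7](C)[C@@H:9]1C`, holds a five-membered ring of N7, C2, C8, C6 and C9, with a methyl group on N7, a methyl group on C9 and the methoxymethyl group on C6. The transition state on this path is exo, with methoxymethyl as the reference group.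

Two conventions come in here, and then we can walk the path. What follows is electronic energy at B3LYP-D3(BJ)/def2-SVP in the gas phase, with each barrier counted from the complex of the two partners, wherever nothing else is named. By bond order is meant the Wiberg bond order in the IAO basis, by charge the IAO charge.

Put your eye on the pairs C9, C6 and C2, C8. 1% of the way along the stretch of the path in which the bonds change, the electronic energy at B3LYP-D3(BJ)/def2-SVP in the gas phase lies 1.1 kcal/mol above the complex of the two partners; C9-C6 measures 2.83 Å (bond order 0.08), C2-C8 measures 2.85 Å (0.09).

Where, then, does the transition state lie? The transition state comes at 36% of the stretch of the path in which the bonds change.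

How high is it? The climb comes out as a 3.5 kcal/mol barrier at B3LYP-D3(BJ)/def2-SVP in the gas phase, in electronic energy, above the complex of the two partners. Beside it stands a 5.4 kcal/mol barrier at ωB97M-V/def2-TZVP//B3LYP-D3(BJ)/def2-SVP in the gas phase, in electronic energy, above the complex of the two partners.

How far have C9-C6 and C2-C8 come at that point? The two forming bonds have made 24% of their change in bond order at the transition state, on average: by that measure (under 40% early, over 60% late) it is early; where it lies on the way, in per cent of the stretch, is another measure. Along the path the bonds change in one stage.

Now look at C9-C6 and C2-C8 once more, at the close of that stretch. 100% of the way along the stretch of the path in which the bonds change, the electronic energy at B3LYP-D3(BJ)/def2-SVP in the gas phase lies 44.5 kcal/mol below the complex of the two partners; C9-C6 measures 1.74 Å (bond order 0.90), C2-C8 measures 1.65 Å (0.95). The point at 100% of that stretch is not the path's end: its energy stands 11.3 kcal/mol above the minimum at the product end of the path. The calculation gives a -55.8 kcal/mol reaction energy at B3LYP-D3(BJ)/def2-SVP in the gas phase, in electronic energy, between the minima at the two ends of the path.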